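Can you take me through this step from its structures and tell me what its barrier comes to?

Let us begin with the drawing and with what stands on the reacting atoms: `N#Cc1cccc([CH2:7][OH:4])c1.C[C:6](C(F)(F)F)=[O:5]>>N#Cc1cccc([CH:7]=[O:4])c1.C[C@H:6](C(F)(F)F)[OH:5]`

The step drawn here, read from left to right, is an uncatalysed transfer of two hydrogens from an alcohol to a carbonyl group.

Look at the alcohol, `N#Cc1cccc([CH2:7][OH:4])c1`. It is built on a benzene ring of six carbons that carries two substituents, a cyano group and a hydroxymethyl side chain, with one ring carbon between them. C7 is the carbon of that side chain: it bears the ring, O4, H7 and one further hydrogen. O4 bears H4 as the hydroxyl hydrogen. The cyano group is joined to the ring and takes no part in the bonds that change.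

The other molecule, `C[C:6](=[O:5])C(F)(F)F`, is a ketone. Its carbonyl carbon C6 bears a methyl group and a trifluoromethyl group and is doubly bonded to O5.

Here is where each of the two hydrogens goes. H7 passes from C7 to C6: H7-C7 breaks and H7-C6 forms. H4 passes from O4 to O5: O4-H4 breaks and H4-O5 forms. In the alcohol, C7-O4 rises to a double bond. In the ketone, C6-O5 drops to a single bond.

New in `N#Cc1cccc([CH:7]=[O:4])c1` is an aldehyde group: C7 now bears the ring, the unnamed hydrogen and a doubly bonded O4. New in `C[C@@H:6]([OH:5])C(F)(F)F` is a secondary alcohol: C6 now bears the former H7 beside its methyl and trifluoromethyl groups, and O5 bears the former H4. With four different groups on it, C6 is a stereocentre, and the drawing gives it one configuration.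

Geometries from B3LYP-D3(BJ)/def2-SVP; on them electronic energies in the gas phase, barriers from the separated molecules. From B3LYP-D3(BJ)/def2-SVP to ωB97M-V/def2-TZVP this step's barrier goes from 15.1 kcal/mol to 24.9 kcal/mol: by +9.8 kcal/mol. Among the 38 steps of its class computed alike the median move is +9.0 kcal/mol; between +8.6 kcal/mol and +10.0 kcal/mol lie eight of ten: this step lies inside that span. The barrier at B3LYP-D3(BJ)/def2-SVP with the class's median added came within 1.0 kcal/mol of the barrier at ωB97M-V/def2-TZVP in eight of ten or more of these steps: allow for as much on a next step of the class. For this step the sum is 24.1 kcal/mol and the barrier at ωB97M-V/def2-TZVP 24.9 kcal/mol: 0.8 kcal/mol apart, within the allowance.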